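Question: how does the exchange between `C[CH:5]=[O:8]` and `C[N:3](C)[C:1](=O)O` run through its transition state with a ring of four reacting atoms, how high is the climb, and how does a blind forecast compare with the calculation?

On seeing the structures, the forecaster pictured a four-centre exchange across the aldehyde carbonyl group. As drawn, N3-C5 forms, C1-O8 forms and N3-C1 breaks, while C5-O8 drops to a single bond. The whole change is `C[CH:5]=[O:8].C[N:3](C)[C:1](=O)O>>C[CH:5]([O:8][C:1](=O)O)[N:3](C)C`. The forecaster reasoned that N3-C1 is an amide-type bond whose nitrogen lone pair is shared with the neighbouring carbonyl group. It thought that stretching this bond would give up that stabilisation. The forecaster argued that a ring of four centres would allow only poor orbital overlap, since the reacting atoms would have to meet side by side. It reasoned that the hydroxyl group on C1 would offer no proton relay and could open no easier route. From these points the forecaster expected a demanding climb. The forming C1-O8 contact was expected to be still long at the saddle point, and the breaking N3-C1 bond was expected to be only moderately stretched from its resting length. The forecaster assumed that bond making and bond breaking would be roughly balanced, so it expected a central transition state.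

Now the calculation, beginning with names: partner A is `C[CH:5]=[O:8]`, which bears C5 and O8, and partner B is `C[N:3](C)[C:1](=O)O`, which bears C1 and N3. The geometry comes next. The optimised saddle point has a C1-O8 distance of 1.96 Å at the transition state, and the same contact ends as a C1-O8 distance of 1.32 Å at the product end of the path. On this length, the blind forecast of 1.95 Å for C1-O8 at the transition state is 0.01 Å shorter than the calculated value and counts as a hit. The bond to be given up starts from an N3-C1 distance of 1.36 Å at the reactant end of the path and reaches an N3-C1 distance of 1.56 Å at the transition state. The forecast of 1.75 Å for N3-C1 is 0.19 Å longer than the calculated value. The third bond of the ring shows an N3-C5 distance of 1.68 Å. The vibration that carries the system over the top is a single imaginary frequency of 434i cm-1, and C1-O8 makes up 61% of the stretching of the three forming and breaking bonds in the imaginary mode.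

How far have the bonds come? A word on definitions: charges are IAO charges and bond orders are Wiberg bond orders in the IAO basis, at B3LYP-D3(BJ)/def2-SVP. By this count N3-C5 stands at 62% of its change in bond order at the transition state, whereas C1-O8 stands at 26% of its change in bond order. For the breaking bond, N3-C1 stands at 35% of its change in bond order. As a summary figure, on average the three forming and breaking bonds stand at 41% of their change in bond order. Regarding the place of the saddle point on the path, the blind forecast that the transition state would be central holds: this is a central transition state.

Finally the energy, and its convention: barriers are counted from the separated molecules; unless something else is named they are given in electronic energy, in the gas phase, at ωB97M-V/def2-TZVP//B3LYP-D3(BJ)/def2-SVP. At the level of the geometry, the 22.1 kcal/mol of electronic energy to distort partner A, the 26.4 kcal/mol of electronic energy to distort partner B and the electronic interaction energy of -13.6 kcal/mol between them add up to the barrier of 34.9 kcal/mol in electronic energy above the separated molecules at B3LYP-D3(BJ)/def2-SVP in the gas phase. The refined single point yields a barrier in electronic energy above the separated molecules at ωB97M-V/def2-TZVP//B3LYP-D3(BJ)/def2-SVP in the gas phase that comes to 34.3 kcal/mol. For the height of the climb, the blind forecast of 42.0 kcal/mol for the barrier in electronic energy above the separated molecules at ωB97M-V/def2-TZVP//B3LYP-D3(BJ)/def2-SVP in the gas phase lies 7.7 kcal/mol over the calculated value.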